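What does the step `[CH:9]#[N+:2][NH-:8].CC(=O)O[CH:5]=[CH2:1]>>CC(=O)O[C@@H:5]1[NH:8][N:2]=[CH:9][CH2:1]1` do to its bonds, and where does it stand in its class?

As drawn, from left to right, this step is a 1,3-dipolar cycloaddition of a nitrile imine to an alkene.

On the left, `[CH:9]#[N+:2][NH-:8]` carries one hydrogen on C9 and one on N8, with N2 between them; N2 bears the formal plus charge and N8 the formal minus charge. In `[CH2:1]=[CH:5]OC(C)=O`, C5 bears one hydrogen and the oxygen of the acetate ester group, and C1 is a methylene end. On the right stands `CC(=O)O[C@H:5]1[CH2:1][CH:9]=[N:2][NH:8]1`, a ring of five atoms, C5, N8, N2, C9 and C1, with the ester oxygen on C5 and no formal charges. C9-C1 is a new bond, joining the carbon end of the nitrile imine to the methylene end. N8-C5 is the second new bond, placing the nitrogen and its hydrogen on the carbon that bears the ester oxygen. C1-C5 drops to a single bond. C9-N2, a triple bond on the left, is a double bond on the right.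

By reaction energy is meant the difference between the separate, relaxed molecules of the two sides; both levels are run on one set of geometries, from B3LYP-D3(BJ)/def2-SVP; the comparison is of electronic energies in the gas phase. This step's reaction energy is -68.2 kcal/mol at B3LYP-D3(BJ)/def2-SVP and -74.0 kcal/mol at ωB97M-V/def2-TZVP: a shift of -5.8 kcal/mol. Over 323 counted steps of this class, the median shift is -5.1 kcal/mol, with eight of ten between -6.4 kcal/mol and -2.9 kcal/mol; among those counted, this step lies inside that span. As to a further step of the class, the reaction energy at ωB97M-V/def2-TZVP is estimated as the one at B3LYP-D3(BJ)/def2-SVP less 5.1 kcal/mol, usually to within 2.2 kcal/mol (how far that span reaches from its median); it is the shift's spread that the margin measures: how near either level comes to the true value is another matter. Applied to this step, the rule turns -68.2 kcal/mol into -73.3 kcal/mol (less 5.1 kcal/mol), where ωB97M-V/def2-TZVP gives -74.0 kcal/mol, 0.7 kcal/mol away, inside the margin.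

How often such an estimate holds was counted on some computed cases of the class; for further cases it may hold less often.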